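The question: for the step `C/[N+:9]([CH2-:4])=[CH:3]\C#N.NC(=O)[CH:7]=[CH2:1]>>C[N:9]1[CH2:4][C@H:7](C(N)=O)[CH2:1][C@@H:3]1C#N`, which bonds change, and how high is its barrier?

Two bonds have to be made, C3-C1 and C4-C7, and nothing breaks outright as drawn. C1-C7 drops to a single bond. C4-N9 is drawn single on both sides. The carbon-nitrogen double bond of the drawn reactant also becomes a single bond.

Now the partners. In `[CH2-:4]/[N+:9](C)=[CH:3]/C#N` the reacting part runs from C4 through N9 to C3. C4 is a methylene end with a formal negative charge. N9 bears a formal positive charge and a methyl group. C3 carries one hydrogen and the cyano group, and it is joined to N9 by the drawn double bond. In `[CH2:1]=[CH:7]C(N)=O` the reacting part is the double bond C1-C7. C1 is the terminal methylene carbon, and C7 carries one hydrogen and the amide group.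

The labels pair the ends: C4 bonds to C7, the carbon bearing the amide group, and C3 bonds to C1, the terminal carbon. Each end of the first unit gains a new bond, so a ring closes. The product `C[N:9]1[CH2:4][C@H:7](C(N)=O)[CH2:1][C@@H:3]1C#N` is a five-membered ring of N9, C4, C7, C1 and C3. N9 is now a neutral ring nitrogen with three single bonds, one of them to the methyl group, and the product bears no formal charges. C1 stands in the ring between C3 and C7 as a methylene carbon. C3 and C7 are both stereocentres as drawn.

All of this is one step, with one saddle point between the complex of the partners and the product. The transition state of this step is endo, with the amide carbonyl group s-cis to the reacting double bond C1-C7. How high does that saddle point stand?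

Energies are electronic, at B3LYP-D3(BJ)/def2-SVP; the barrier is counted from the complex of the two partners; each number in a solvent rests on single points at the gas-phase geometries and is set against the gas phase; 0.5 kcal/mol or less counts as about the same. The calculation finds a barrier of 2.1 kcal/mol in the gas phase. The bonds being made at this saddle point are C3-C1 and C4-C7. With the conductor-like model, acetonitrile raises the barrier by 1.0 kcal/mol; toluene raises it by 0.5 kcal/mol: the second counts as about the same as in the gas phase. With SMD, acetonitrile raises the barrier by 1.1 kcal/mol; toluene raises it by 0.6 kcal/mol. The amide group on C7 and the cyano group on C3 keep all their bonds as drawn. The conductor-like model and SMD lie within 0.5 kcal/mol of each other in the barrier, for each solvent. By charge is meant the IAO charge. The labelled atoms as drawn are the carbons C1, C3, C4 and C7 and the nitrogen N9: C3-C1 and C4-C7 are new bonds, and C1-C7 drops to a single bond. At the transition state the labelled atoms bear about as much charge, signs aside, as at the reactant end of the path. Take 100 steps computed alike whose labelled atoms bear about as much charge, signs aside, at the transition state: acetonitrile in the conductor-like model lowers the barrier in 48 of them, leaves it about the same in 35 and raises it in 17; this step is among the 17 with the higher barrier; in SMD acetonitrile raises this step's barrier.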